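Bonds to account for in `CC(C)C[C:10]1=[CH:4][CH2:7][C:3](C)=[CH:8][CH2:1]1>>CC(C)C[c:10]1[cH:1][cH:8][c:3](C)[cH:7][cH:4]1.[H][H]`: H1-H7 has to be made, and H1-C1 and C7-H7 have to be broken, so one bond forms and two break. The step drawn here, read from left to right, is a loss of dihydrogen from a cyclohexa-1,4-diene to an arene.

Now the reactant, `C[C:3]1=[CH:8][CH2:1][C:10](CC(C)C)=[CH:4][CH2:7]1`, going round the ring by its labels. It is a six-membered carbon ring: C1, C10, C4, C7, C3, C8, and back to C1. C1 and C7 are its two methylene carbons, each carrying two hydrogens, and one hydrogen on each is named here after its carbon: H1 on C1, H7 on C7. Two ring carbons stand between them on either side, C10 and C4 on one route, C8 and C3 on the other. So C1 and C7 are para to each other, and the two hydrogens that end up bonded to one another start out on different carbons. The bonds drawn double are C4-C10 and C8-C3; C1-C8, C1-C10, C3-C7 and C7-C4 are drawn single.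

Next, what stands at and beside the reacting atoms. C1 and C7 themselves carry hydrogens and ring bonds, and no other group. C1 has as ring neighbours C10, which bears the isobutyl group, and C8, which bears a hydrogen. C7 has as ring neighbours C3, which bears the methyl group, and C4, which bears a hydrogen. So each reacting carbon has one alkene neighbour with a carbon group on it and one alkene neighbour with a hydrogen on it. The isobutyl group is joined to C10 through its methylene carbon, and the methyl group is joined directly to C3.

On the product side, the arene `C[c:3]1[cH:8][cH:1][c:10](CC(C)C)[cH:4][cH:7]1` holds the same six ring carbons in the same order, with C10 and C3 para to each other and both groups still in place. C1, C8, C7 and C4 each carry one hydrogen there. The other product is dihydrogen, `[H][H]`, made up of H1 and H7. Every atom of the reactant is found again in these two products.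

Counted from the minimum at the reactant end of the path, the energies are electronic, at B3LYP-D3(BJ)/def2-SVP in the gas phase; how far a bond has come is measured by the share made of its change in Wiberg bond order from end to end of the path. 46.4 kcal/mol up to the saddle point, -1.2 kcal/mol from end to end of the path. The saddle point has H1-H7 at 1.03 Å (bond order 0.43), H1-C1 at 1.51 Å (bond order 0.46) and C7-H7 at 1.50 Å (bond order 0.46). At the saddle point the three forming and breaking bonds have come 48% of their way on the mean; its class, 113 steps computed alike, has a median of 48%, with eight of ten from 46% to 48%: this step lies at the upper edge of that span, within a point of its end. These steps split at their median reaction energy, -2.4 kcal/mol: the more downhill half has its saddle points at a median of 47%, the other half at 48%: within a point of each other: in this class the two halves do not part; this step is of the less downhill half. Beside two other classes computed alike, from the most downhill on, each with its median reaction energy and the median of how far the bonds have come at its saddle points: 292 steps of the kind a 1,3-dipolar cycloaddition of a nitrile imine to an alkene: -56.1 kcal/mol, 23%; 153 steps of the kind a hetero-Diels-Alder reaction of a heterodiene with an alkene: -28.7 kcal/mol, 36%; this step's own class, 113 steps: -2.4 kcal/mol, 48%. Eight of ten or more of the steps of this step's class keep within 2 points of its median; allow for as much on a next step of the class.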